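The bonds to be broken in `CC(=O)OC[C:8]1=[CH:2][C@H:3](C)[S:4](=O)(=O)[CH2:7]1>>CC(=O)OC[C:8](/[CH:2]=[CH:3]\C)=[CH2:7].O=[S:4]=O` are C3-S4 and C7-S4, and no bond forms between atoms that stand apart in the reactant; the other changes are changes of order among C2, C3, C7 and C8. The step drawn here, read from left to right, is a cheletropic loss of sulfur dioxide from a 3-sulfolene to a diene. The reactant is a five-membered cyclic sulfone, its ring running S4, C3, C2, C8, C7 and back to S4. S4 carries two oxygen atoms, each doubly bonded, beside its two ring bonds to C3 and C7. C3 is a stereocentre: it bears a methyl group and one hydrogen, and it is drawn with a defined configuration. C7 is a methylene group with two hydrogens and no other substituent. The ring double bond joins C2 to C8. C2 bears one hydrogen. C8 bears the side chain, a methylene group linked through oxygen to an acetyl group, making an acetate ester. This ester group lies outside the set of bonds that change, and it reaches the product as drawn in the reactant. With both carbon-sulfur bonds broken, S4 leaves with its two oxygen atoms as sulfur dioxide. In the carbon chain, C3-C2 rises to a double bond, C8-C7 rises to a double bond, and C2-C8 drops to a single bond. The new diene, `[CH2:7]=[C:8](/[CH:2]=[CH:3]\C)COC(C)=O`, has a terminal methylene at C7, the acetate-bearing side chain on C8, and the methyl group on C3, which now bears a single hydrogen and is no longer a stereocentre; the new C3-C2 double bond is drawn Z. Barriers from the reactant at its lowest located minimum, in electronic energy, in the gas phase, on geometries optimised at B3LYP-D3(BJ)/def2-SVP. Between M06-2X/def2-TZVP and ωB97M-V/def2-TZVP this step's barrier moves by +2.4 kcal/mol: from 33.8 kcal/mol to 36.2 kcal/mol. That move has a median of +2.1 kcal/mol in its class (477 steps computed alike) and runs from +1.7 kcal/mol to +2.7 kcal/mol in eight of ten: this step lies inside that span. What to allow for on a next step of this class computed alike: 0.6 kcal/mol around the barrier at M06-2X/def2-TZVP with the class's median added, as in eight of ten or more of these steps. Held against this step: the sum, 35.9 kcal/mol, lies 0.3 kcal/mol from the barrier at ωB97M-V/def2-TZVP, 36.2 kcal/mol: inside the allowance.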